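Student: Which bonds change in this step, and how high is its barrier?

Tutor: Begin with the groups on the reacting atoms in `[H]/N=[C:3](/O)[CH2:1]/[C-:5]=[O+:2]/[H]>>[H]/N=[C:3](/O)[C:5]([OH:2])=[CH2:1]`: C3 bears a hydroxyl group and a doubly bonded nitrogen with one hydrogen, and its methylene neighbour C1 links it to C5. In this step, as in every member of its class, a carbon-carbon bond forms, a carbon-carbon bond breaks, a carbon-carbon single bond becomes a double bond and a carbon-oxygen double bond becomes a single bond; the members are steps that start from one molecule, all from a public data set and recomputed here. Membership goes by the changing bonds and by which of them share an atom, not by what else the molecule bears; the largest member has 10 non-hydrogen atoms.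

The reactant is an open chain of three carbons, C3, C1 and C5. C5, at one end, bears just two neighbours, C1 and O2, and it carries the formal negative charge. O2 carries the formal positive charge and one hydrogen, and it is double-bonded to C5. C1, in the middle, has two hydrogens. Reactant and product hold the same atoms, so the step is a rearrangement of one molecule. C3 exchanges its partner C1 for C5: C3-C5 forms and C3-C1 breaks. C5-O2 drops to a single bond, and C5-C1 rises to a double bond. At the saddle point C1, C3 and C5 form a ring of three atoms, and O2 lies outside it. The product has C5 bonded to C3, to the hydroxyl oxygen O2 and doubly to C1, now a methylene end, with no formal charges left.

The two barriers told here count from the minimum at the reactant end of the path; in this class one molecule passes through the saddle point; all at B3LYP-D3(BJ)/def2-SVP in the gas phase, the geometries and harmonic frequencies too. At absolute zero the vibrations still hold energy, the zero-point energy; its change up to the saddle point corrects the electronic barrier. A correction of -1.6 kcal/mol leads from this step's barrier of 21.9 kcal/mol in electronic energy to 20.3 kcal/mol with zero-point energy. Four in five of 46 counted steps of the class show a correction from -1.9 kcal/mol to -0.7 kcal/mol, median -1.1 kcal/mol; this step's correction lies inside that range. With only the electronic barrier of a further step in hand: take off 1.1 kcal/mol, keep 0.8 kcal/mol as margin; at least four of five counted steps lay inside. On this step the rule predicts 20.8 kcal/mol, the calculation finds 20.3 kcal/mol, 0.5 kcal/mol away, inside the margin.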